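The first thought on seeing `CC[N+:6](=[CH2:1])[O-:7].COc1cccc([C:8]#[CH:2])c1>>CC[N:6]1[CH2:1][CH:2]=[C:8](c2cccc(OC)c2)[O:7]1` would be that the three atoms C1, N6 and O7 add across a triple bond. As drawn, from left to right, this step is a 1,3-dipolar cycloaddition of a nitrone to an alkyne. Partner A is `[CH2:1]=[N+:6]([O-:7])CC`, which bears C1, N6 and O7, and partner B is `[CH:2]#[C:8]c1cccc(OC)c1`, which bears C2 and C8. In partner A, C1 is an unsubstituted methylene end doubly bonded to N6, N6 carries the ethyl group and a formal positive charge, and O7 carries a formal negative charge. In partner B, C2 is the terminal carbon of the triple bond, and C8 carries the aryl ring with its methoxy group in the meta position. Two new bonds form, C1-C2 and O7-C8, and a five-membered ring closes through N6, C1, C2, C8 and O7. C1-N6 drops to a single bond, and C2-C8 ends as the double bond of that ring.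

The forecaster reasoned that the unsubstituted carbon C1 should be the most reactive end of the dipole. The terminal carbon C2 should pair with it through the larger coefficient of the alkyne frontier orbital. O7 would then have to reach C8, and the forecaster expected the aryl ring on that carbon to encumber the approach. The forecaster inferred that the carbon-oxygen bond would stay the longer of the two forming bonds at the saddle point. On the energy, the forecaster argued that a linear alkyne must bend and that uniting two partners should cost free energy even from the complex. The forecaster judged that the driving force of two new sigma bonds should keep bond formation roughly midway. The forecaster concluded with a value for the barrier, a length for each forming bond and a central transition state.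

In the calculation the reacting atoms form a ring of five atoms at the saddle point. The optimised structure has C1-C2 measuring 2.11 Å at the transition state. The forecast of 2.18 Å for C1-C2 proved 0.07 Å too long, which counts as a hit. Turning to the oxygen end, the same structure has O7-C8 measuring 2.26 Å. The forecast of 2.32 Å for O7-C8 proved 0.06 Å too long, which counts as a hit. The ring of the product has C1-C2 measuring 1.50 Å at the product end of the path and O7-C8 measuring 1.37 Å.

A second measure of the saddle point comes from the electrons. Bond orders are Wiberg bond orders in the IAO basis and charges are IAO charges, at B3LYP-D3(BJ)/def2-SVP. For the two new bonds, the saddle point shows C1-C2 with a bond order of 0.38 at the transition state and O7-C8 with a bond order of 0.25. The bonds already present in the partners show C1-N6 with a bond order of 1.38, C2-C8 with a bond order of 2.44 and N6-O7 with a bond order of 1.25. C1-C2 has made 37% of its change in bond order, and O7-C8 has made 24% of its change in bond order. On average the two forming bonds stand at 31% of their change in bond order. Along the path the bonds change in one stage. Now the position of the saddle point on that path. The blind forecast that the transition state would be central does not hold: the saddle point is early.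

What remains is the energy of the step. Unless something else is named, barriers are counted from the complex of the two partners and given in free energy (low modes after Grimme, 1 atm), in the gas phase, at ωB97M-V/def2-TZVP//B3LYP-D3(BJ)/def2-SVP. The step as a whole carries a -38.4 kcal/mol reaction energy in free energy (low modes after Grimme, 1 atm) between the minima at the two ends of the path at ωB97M-V/def2-TZVP//B3LYP-D3(BJ)/def2-SVP in the gas phase. The height of the saddle point can be split into the work of distorting each partner and the interaction of the two. The 11.4 kcal/mol of electronic energy to distort partner A, the 10.0 kcal/mol of electronic energy to distort partner B and the electronic interaction energy of -14.5 kcal/mol between them add up to the barrier of 6.9 kcal/mol in electronic energy above the separated molecules at B3LYP-D3(BJ)/def2-SVP in the gas phase. The climb to the saddle point comes out as a 21.4 kcal/mol barrier in free energy (low modes after Grimme, 1 atm) above the complex of the two partners at ωB97M-V/def2-TZVP//B3LYP-D3(BJ)/def2-SVP in the gas phase. The blind forecast of 22.0 kcal/mol for the barrier in free energy (low modes after Grimme, 1 atm) above the complex of the two partners at ωB97M-V/def2-TZVP//B3LYP-D3(BJ)/def2-SVP in the gas phase proved 0.6 kcal/mol too high, which counts as a hit.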